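What separates the two ways in which `C#[N+][CH2-]` and `C#CCc1ccc([N+](=O)[O-])cc1` can join into a ring?

Both paths start from the same two molecules and differ only in which end meets which carbon. With labels on the reacting atoms, the three-atom unit is `[CH:5]#[N+:6][CH2-:8]`: C5 carries one hydrogen and a triple bond to N6, and N6 is bonded to the methylene end C8. The alkyne is `O=[N+]([O-])c1ccc(C[C:9]#[CH:4])cc1`: its triple bond joins the terminal carbon C4, which carries one hydrogen, to the inner carbon C9, which carries the methylene group leading to the nitro-substituted benzene ring. Two new carbon-carbon bonds are needed on either path, and the three-atom unit can meet the alkyne in two orientations. Path 1 is drawn as `[CH:5]#[N+:6][CH2-:8].O=[N+]([O-])c1ccc(C[C:9]#[CH:4])cc1>>O=[N+]([O-])c1ccc(C[C:9]2=[CH:4][CH:5]=[N:6][CH2:8]2)cc1`: here C5-C4 forms and C8-C9 forms. Path 2 is drawn as `[CH:5]#[N+:6][CH2-:8].O=[N+]([O-])c1ccc(C[C:9]#[CH:4])cc1>>O=[N+]([O-])c1ccc(C[C:9]2=[CH:4][CH2:8][N:6]=[CH:5]2)cc1`: here C5-C9 forms and C8-C4 forms.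

Each product holds a five-membered ring with one nitrogen in it, and the benzene ring with its nitro group takes part in neither change as drawn. The drawings differ in one point of connectivity: in the product of path 1 the substituted ring carbon C9 has the ring methylene C8 as its neighbour, and in the product of path 2 it has C5, a carbon of the ring's carbon-nitrogen double bond, as its neighbour. Every hydrogen stays on its carbon, so the two products are isomers.

Throughout, the bond orders are of Wiberg's kind, in the IAO basis, at B3LYP-D3(BJ)/def2-SVP. Four things are open. How long are the two new bonds at each transition state? How far has each come? How high is the barrier on each path? And which features set the two transition states apart?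

Take path 1. Its saddle point shows lengths of 2.41 Å for C5-C4 and 2.49 Å for C8-C9 at the transition state of path 1. As for the progress of these bonds, C5-C4 stands at 21% of its change in bond order, and C8-C9 stands at 20% of its change in bond order.

Path 2 meets the same two questions. Its saddle point shows lengths of 2.44 Å for C5-C9 and 2.44 Å for C8-C4 at the transition state of path 2. For its pair of bonds, C5-C9 stands at 19% of its change in bond order, and C8-C4 stands at 22% of its change in bond order.

With both geometries in hand, the heights come next, and the level is ωB97M-V/def2-TZVP//B3LYP-D3(BJ)/def2-SVP in the gas phase, the energies are given in electronic energy and a barrier is counted from the separated molecules, unless something else is named. Set side by side in the calculation, going from path 2 to path 1 raises the barrier in electronic energy above the separated molecules at ωB97M-V/def2-TZVP//B3LYP-D3(BJ)/def2-SVP in the gas phase by 1.1 kcal/mol, from 7.5 kcal/mol to 8.6 kcal/mol. On the verdict, path 2 is favoured over path 1, of the paths computed.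

What sets the two transition states apart? Where does each stand along its path? The transition state is early in both paths. Does either path build one of its bonds ahead of the other? C5-C4 and C8-C9 are about equally far along at the transition state of path 1, and C8-C4 and C5-C9 are about equally far along at the transition state of path 2. How do the distances within each pair compare? C8-C9 at the transition state of path 1, 2.49 Å, is longer than C5-C4, 2.41 Å. C5-C9 at the transition state of path 2, 2.44 Å, and C8-C4, 2.44 Å, are about the same.

What of the two ends of the reaction? The reaction energy in electronic energy between the separate, relaxed molecules of the two sides at ωB97M-V/def2-TZVP//B3LYP-D3(BJ)/def2-SVP in the gas phase on path 2, -95.6 kcal/mol, and that on path 1, -95.6 kcal/mol, are about the same.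

Then the method of the geometries: how do the two barriers compare there? The barrier in electronic energy above the separated molecules at B3LYP-D3(BJ)/def2-SVP in the gas phase on path 2, 5.2 kcal/mol, and that on path 1, 6.0 kcal/mol, are about the same.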